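Notes to self on one cycloaddition step. Start with the drawn structures. The furan `Br[c:4]1[cH:7][cH:3]o[cH:8]1` carries bromine on C4; C4 sits between C7 and C8, and the ring oxygen joins C3 and C8. The partner `CC(/[CH:1]=[CH:2]/Cl)=[O+]\[B-](F)(F)F` has chlorine on C2, and C1 is attached to the carbonyl carbon, which also bears a methyl group and whose oxygen is bound to a trifluoroborate unit, drawn with a positive oxygen and a negative boron. With labels, the whole step is `Br[c:4]1[cH:7][cH:3]o[cH:8]1.CC(=[O+]\[B-](F)(F)F)/[CH:1]=[CH:2]/Cl>>C/C(=[O+]\[B-](F)(F)F)[C@@H:1]1[C@@H:8]2O[C@@H:3]([CH:7]=[C:4]2Br)[C@H:2]1Cl`.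

Reading the bonds off the drawings: C3-C2 forms and C8-C1 forms. C3-C7 drops to a single bond, C4-C8 drops to a single bond, and C2-C1 drops to a single bond. C7-C4 rises to a double bond. The bromine ends up on the new alkene carbon C4 of the oxygen-bridged product `C/C(=[O+]\[B-](F)(F)F)[C@H:1]1[C@H:2](Cl)[C@@H:3]2[CH:7]=[C:4](Br)[C@H:8]1O2`, right beside C8. At the saddle point the reacting atoms form a ring of six; its shape is exo, with the ketone's carbonyl group s-cis to the reacting C2-C1 double bond and with boron anti. The saddle point and the minima on both sides were optimised at B3LYP-D3(BJ)/def2-SVP in the gas phase; every other level is a single point on those geometries.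

Open questions for later: how high is the barrier at the geometry's own level, what do the other levels give for it, and what does each give for the reaction energy?

Convention before any energy: unless something else is named, an energy here is an electronic energy at B3LYP-D3(BJ)/def2-SVP in the gas phase, and a barrier is counted from the separated molecules.

Barriers: the barrier in electronic energy above the separated molecules in the gas phase, always with the saddle point and the minima on both sides as optimised at B3LYP-D3(BJ)/def2-SVP, comes to 6.0 kcal/mol at B3LYP-D3(BJ)/def2-SVP, 16.3 kcal/mol at B3LYP/6-31G(d) and 7.6 kcal/mol at M06-2X/6-31G(d).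

Reaction energies next. At the geometry's own level the calculation gives a reaction energy of -9.6 kcal/mol in electronic energy between the separate, relaxed molecules of the two sides at B3LYP-D3(BJ)/def2-SVP in the gas phase. Then comes a reaction energy of -2.2 kcal/mol in electronic energy between the separate, relaxed molecules of the two sides at B3LYP/6-31G(d)//B3LYP-D3(BJ)/def2-SVP in the gas phase. The third value is a reaction energy of -15.6 kcal/mol in electronic energy between the separate, relaxed molecules of the two sides at M06-2X/6-31G(d)//B3LYP-D3(BJ)/def2-SVP in the gas phase.

Now the shifts against the geometry's own level, same order. Going from B3LYP-D3(BJ)/def2-SVP to B3LYP/6-31G(d)//B3LYP-D3(BJ)/def2-SVP, in electronic energy in the gas phase, raises the barrier, counted from the separated molecules, by 10.3 kcal/mol. Going from B3LYP-D3(BJ)/def2-SVP to M06-2X/6-31G(d)//B3LYP-D3(BJ)/def2-SVP, in electronic energy in the gas phase, raises the barrier, counted from the separated molecules, by 1.7 kcal/mol.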